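Question: how high is the barrier of the step below at each of four levels of theory, and how far do those barriers stand from the value at the level that supplied the geometries?

In `C[N+:5](=[CH2:4])[CH-:1]/[CH:2]=[C:3](/C=O)[CH3:6]>>C[N:5]([CH3:4])/[CH:1]=[CH:2]\[C:3](C=O)=[CH2:6]`, the left side has a methylene end, C4, double-bonded to the positively charged N5. N5 also carries a methyl group and C1, and C1 carries the formal negative charge. C2 links C1 to C3, with C3-C2 drawn as a double bond. C3 bears a formyl group and the methyl carbon C6, and H6 is one of the three hydrogens on C6. So H6 must leave C6 and arrive at C4: H6-C6 breaks and H6-C4 forms. On the right side the formal charges are gone, and C4 is another methyl group on N5. The chain between them rearranges: C6-C3 rises to a double bond, C2-C1 rises to a double bond, C3-C2 drops to a single bond and N5-C4 drops to a single bond. The step drawn here, read from left to right, is a [1,6] shift of hydrogen from a methyl group, cis to the dipole on the far carbon of the vinyl group, to the methylene end of a vinyl azomethine ylide, giving an N-methyl-1-aminodiene.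

The saddle point and the minima on both sides were optimised at B3LYP-D3(BJ)/def2-SVP; each other level in this answer is a single point on those geometries. How high is the barrier at the geometry's own level? What do the three single points give for it? What reaction energy goes with each level? The level is B3LYP-D3(BJ)/def2-SVP in the gas phase, the energies are given in electronic energy and a barrier is counted from the minimum at the reactant end of the path, unless something else is named.

With H6 passing from C6 to C4, the step has a 6.0 kcal/mol barrier above the minimum at the reactant end of the path, in electronic energy at B3LYP-D3(BJ)/def2-SVP in the gas phase. The first single point assigns the step a 6.7 kcal/mol barrier above the minimum at the reactant end of the path, in electronic energy at B3LYP/6-31G(d)//B3LYP-D3(BJ)/def2-SVP in the gas phase. The second, on the same basis set, yields a 6.4 kcal/mol barrier above the minimum at the reactant end of the path, in electronic energy at M06-2X/6-31G(d)//B3LYP-D3(BJ)/def2-SVP in the gas phase. The third, on another basis set, comes out with an 8.0 kcal/mol barrier above the minimum at the reactant end of the path, in electronic energy at ωB97M-V/def2-TZVP//B3LYP-D3(BJ)/def2-SVP in the gas phase.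

The two minima at the ends of the path stand apart in energy too. The geometry's own level assigns the step a reaction energy that comes to -12.6 kcal/mol between the minima at the two ends of the path, in electronic energy at B3LYP-D3(BJ)/def2-SVP in the gas phase. The first single point yields a reaction energy that comes to -13.6 kcal/mol between the minima at the two ends of the path, in electronic energy at B3LYP/6-31G(d)//B3LYP-D3(BJ)/def2-SVP in the gas phase. The second comes out with a reaction energy that comes to -16.8 kcal/mol between the minima at the two ends of the path, in electronic energy at M06-2X/6-31G(d)//B3LYP-D3(BJ)/def2-SVP in the gas phase. The third assigns a reaction energy that comes to -17.2 kcal/mol between the minima at the two ends of the path, in electronic energy at ωB97M-V/def2-TZVP//B3LYP-D3(BJ)/def2-SVP in the gas phase.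

How far does each single point stand from the geometry's own level, for the barrier? Taking the levels in the same order, going from B3LYP-D3(BJ)/def2-SVP to B3LYP/6-31G(d)//B3LYP-D3(BJ)/def2-SVP, in electronic energy in the gas phase, moves the barrier, counted from the minimum at the reactant end of the path, by 0.7 kcal/mol: the two values count as about the same. Next, going from B3LYP-D3(BJ)/def2-SVP to M06-2X/6-31G(d)//B3LYP-D3(BJ)/def2-SVP, in electronic energy in the gas phase, moves the barrier, counted from the minimum at the reactant end of the path, by 0.4 kcal/mol: the two values count as about the same. For the third, going from B3LYP-D3(BJ)/def2-SVP to ωB97M-V/def2-TZVP//B3LYP-D3(BJ)/def2-SVP, in electronic energy in the gas phase, raises the barrier, counted from the minimum at the reactant end of the path, by 2.0 kcal/mol.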